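In `Fc1ccccc1[C:2]#[N+:7][S-:8].N#CC[CH:3]=[CH2:6]>>N#CC[C@@H:3]1[S:8][N:7]=[C:2](c2ccccc2F)[CH2:6]1` two bonds have to form, C2-C6 and S8-C3, and no bond is drawn as breaking. C6-C3 drops to a single bond in the same step, and C2-N7, drawn triple on the left, is drawn double on the right. The cyanomethyl group stays on C3 throughout. The product `N#CC[C@H]1CC(c2ccccc2F)=NS1` holds a five-membered ring.

A second reaction, `COC(=O)C[C:2]#[N+:7][S-:8].N#CC[CH:3]=[CH2:6]>>COC(=O)C[C:2]1=[N:7][S:8][C@@H:3](CC#N)[CH2:6]1`, starts from `COC(=O)C[C:2]#[N+:7][S-:8]` and the same partner `C=CCC#N`. One thing is changed: the group on C2. The 2-fluorophenyl member has a ring carbon bonded to C2, and the (methoxycarbonyl)methyl member has a methylene carbon there, bearing the ester group. C2 gains a bond in this step, so the change sits directly on a reacting atom. S8 stands two bonds away from C2, through N7.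

What does this change do to the barrier? Do the two new bonds reach the same stage in both members? What happens at C2, and at S8, the atom at the far end of the chain?

The level is ωB97M-V/def2-TZVP//B3LYP-D3(BJ)/def2-SVP in the gas phase and the energies are given in electronic energy, unless something else is named; a barrier is counted from the separated molecules. Across the pair, going from the 2-fluorophenyl member to the (methoxycarbonyl)methyl member lowers the barrier in electronic energy above the separated molecules at ωB97M-V/def2-TZVP//B3LYP-D3(BJ)/def2-SVP in the gas phase by 4.6 kcal/mol, from 9.1 kcal/mol to 4.5 kcal/mol. For the same two members, the barrier in electronic energy above the separated molecules at B3LYP-D3(BJ)/def2-SVP in the gas phase for the (methoxycarbonyl)methyl member, -1.6 kcal/mol, is lower than that for the 2-fluorophenyl member, 4.9 kcal/mol.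

Now the transition states. The charges are IAO charges and the bond orders are of Wiberg's kind, in the IAO basis, at B3LYP-D3(BJ)/def2-SVP. The transition state is early in both members. C2-C6 is the bond that touches the changed group, and S8-C3 is the bond at the other end of the chain. The question for both is how far each has come, and the same question goes for the charges on the carbons C2, C6 and C3. The two members are about the same in the mean share of their change in bond order that the two forming bonds have made, the charge on C2, the charge on C6, the charge on C3 and the synchronicity, all at the transition state.

The atom S8 carries the other new bond, and its charge is the next thing to compare. The charge on S8 at the transition state of the 2-fluorophenyl member, 0.04 e, is more positive than that at the transition state of the (methoxycarbonyl)methyl member, -0.01 e.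

The step ends at the two ring products, `N#CC[C@H]1CC(c2ccccc2F)=NS1` and `COC(=O)CC1=NS[C@@H](CC#N)C1`. For these two ends, the reaction energy in electronic energy between the separate, relaxed molecules of the two sides at ωB97M-V/def2-TZVP//B3LYP-D3(BJ)/def2-SVP in the gas phase for the (methoxycarbonyl)methyl member, -56.6 kcal/mol, is lower than that for the 2-fluorophenyl member, -53.8 kcal/mol.

Does the charge on S8 go along with the barrier in this pair?

In this pair the lower barrier in electronic energy above the separated molecules at ωB97M-V/def2-TZVP//B3LYP-D3(BJ)/def2-SVP in the gas phase goes with the more negative charge on S8 at the transition state.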